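Methyl member: `C/[CH:3]=[N+:2](/C)[O-:8].COC(=O)C[C:5]#[CH:4]>>COC(=O)C[C:5]1=[CH:4][C@H:3](C)[N:2](C)[O:8]1`. Ethyl member: `CC/[CH:3]=[N+:2](/C)[O-:8].COC(=O)C[C:5]#[CH:4]>>CC[C@@H:3]1[N:2](C)[O:8][C:5](CC(=O)OC)=[CH:4]1`. The pair shown is made of two reactions of a single class: each time, from left to right as drawn, a 1,3-dipolar cycloaddition of a nitrone to an alkyne.

One change separates the two: the group on C3 is a methyl in the methyl member and an ethyl in the ethyl member. Left-hand side, both members: a nitrone and a terminal alkyne. In the nitrone, C3 is double-bonded to N2, N2 carries the positive formal charge, and O8, bonded to N2, carries the negative one. In the alkyne, C4 is the terminal carbon, triple-bonded to C5, and C5 bears a methylene leading to the ester group. Right-hand side: one molecule, with a five-membered ring running C3, N2, O8, C5, C4. New bonds in both members: C3-C4 and O8-C5 form. No bond is gone as drawn. C3-N2 drops to a single bond. C4-C5 is triple on the left-hand side and double on the right-hand side. The formal charges on N2 and O8 are gone on the right-hand side. On each side the group sits directly on an atom whose bonds change: C3. Left-hand side, that is a carbon double-bonded to N2; right-hand side, a ring carbon bonded to N2 and C4. In the ethyl member, the group's methylene carbon is the atom attached to C3.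

A difference of 1.0 kcal/mol or less is too close to call; above that, the lower reaction energy is the more negative or less positive one; the same structures, optimised at B3LYP-D3(BJ)/def2-SVP, are used for both kinds of energy, and the harmonic frequencies come from that level; the four reaction energies are computed at B3LYP-D3(BJ)/def2-SVP for the gas phase; right-hand side less left-hand side, taken between the separate, relaxed molecules of the two sides: that is either member's reaction energy; the zero-point-corrected energy of a molecule is its electronic energy together with what its harmonic vibrations hold at absolute zero.

In electronic energy the reaction energy of the methyl member is -51.3 kcal/mol and that of the ethyl member -52.1 kcal/mol; neither is named as the lower, since 0.8 kcal/mol is too close to call.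

The methyl member has a reaction energy of -46.9 kcal/mol in the zero-point-corrected energy, the ethyl member one of -48.1 kcal/mol, so that the ethyl member lies 1.2 kcal/mol lower.

The difference, the ethyl member's reaction energy less the methyl member's, is what a formal exchange would cost or give: the ethyl member's reaction forwards together with the methyl member's backwards.

From electronic energy to the zero-point-corrected energy, +4.4 kcal/mol is the shift of the methyl member's reaction energy and +4.0 kcal/mol that of the ethyl member's: the difference goes from -0.8 kcal/mol to -1.2 kcal/mol, a change of 0.4 kcal/mol.

For this class the count runs over 301 pairs, which draw on 307 reactions: the median sizes are 4.0 kcal/mol for the shift of a reaction energy and 0.2 kcal/mol for the change of a difference; in eight pairs out of ten the change stays at 0.4 kcal/mol or less; for the 193 pairs that can be ranked in electronic energy, the ranking in the zero-point-corrected energy is the same in 187, reversed in none and too close to call in 6; this pair is one of the pairs counted for the class.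

On a further pair from this class, the difference in electronic energy is kept as the estimate in the zero-point-corrected energy, with 0.4 kcal/mol either way covering eight cases out of ten; in 187 of the 193 ranked pairs the lower member stays the same; for a single reaction energy the median shift is 4.0 kcal/mol: at least twice a difference's 0.2 kcal/mol; whether the harmonic treatment is right in itself, these counts do not say.

For this pair the rule is off by 0.4 kcal/mol, a miss within the 0.4 kcal/mol that covers eight pairs in ten; the call is too close in electronic energy; in the zero-point-corrected energy the lower reaction energy belongs to the ethyl member.

How often such an estimate holds was counted on some computed cases of the class; for further cases it may hold less often.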